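Let us begin with what the board shows. Here is the first reaction as drawn, `Fc1ccc([N:1]=[N+:5]=[N-:9])cc1.N#CC[CH:6]=[CH2:4]>>N#CC[C@H:6]1[N:1](c2ccc(F)cc2)[N:5]=[N:9][CH2:4]1`, and here is the second, `C=CC[N:1]=[N+:5]=[N-:9].N#CC[CH:6]=[CH2:4]>>C=CC[N:1]1[N:5]=[N:9][CH2:4][C@H:6]1CC#N`. Both use the same alkene, `[CH2:4]=[CH:6]CC#N`, which carries a cyanomethyl group on C6 and ends in a bare methylene carbon, C4. Both azides have N1 at one end, N5 in the middle and N9 at the other end. Two bonds form, N1-C6 and N9-C4, so a five-membered ring closes. The one change is the group on N1: a 4-fluorophenyl ring in the first reaction, an allyl chain in the second. It sits directly on an atom that takes on a new bond, and the rest of the two reactions is identical.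

From the structures one would expect the aryl ring to conjugate with the azide. The forecaster reasoned that this conjugation would narrow both frontier gaps with the alkene. The allyl group would be an ordinary alkyl substituent, its vinyl end insulated from the azide by a saturated carbon. The forecaster thought the para fluorine would be a weak perturbation. The forecaster concluded that the 4-fluorophenyl member would have the lower barrier, and it guessed a definite size for that gap.

The setting, unless another is named: electronic energy, ωB97M-V/def2-TZVP//B3LYP-D3(BJ)/def2-SVP, the gas phase, with a barrier measured from the separated molecules. The blind forecast that the 4-fluorophenyl member would have the lower barrier holds: the barrier in electronic energy above the separated molecules at ωB97M-V/def2-TZVP//B3LYP-D3(BJ)/def2-SVP in the gas phase for the allyl member, 19.1 kcal/mol, is higher than that for the 4-fluorophenyl member, 18.0 kcal/mol. As to the size of the gap, the blind forecast of 2.5 kcal/mol for the gap by which the 4-fluorophenyl member would lie below the other, both barriers taken in electronic energy above the separated molecules at ωB97M-V/def2-TZVP//B3LYP-D3(BJ)/def2-SVP in the gas phase, came out 1.4 kcal/mol too large, which counts as a hit. Going from the 4-fluorophenyl member to the allyl member, the barrier in electronic energy above the separated molecules at ωB97M-V/def2-TZVP//B3LYP-D3(BJ)/def2-SVP in the gas phase of the allyl member lies 1.1 kcal/mol above that of the 4-fluorophenyl member.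

Now we turn to the two transition states. Charges are IAO charges and bond orders are Wiberg bond orders in the IAO basis, at B3LYP-D3(BJ)/def2-SVP. The transition state is early in both members. We take N1-C6, on the atom that bears the changed group, and then N9-C4. N9-C4 at the transition state of the 4-fluorophenyl member, 2.07 Å, is shorter than N1-C6, 2.17 Å, and N1-C6 at the transition state of the allyl member, 2.15 Å, is longer than N9-C4, 2.09 Å. Setting the members side by side, the two members are about the same in the N1-C6 distance, the N9-C4 distance, the charge on N1, the charge on C6 and the charge on C4, all at the transition state.

Where does the step end? The reaction energy in electronic energy between the separate, relaxed molecules of the two sides at ωB97M-V/def2-TZVP//B3LYP-D3(BJ)/def2-SVP in the gas phase for the 4-fluorophenyl member, -30.4 kcal/mol, is higher than that for the allyl member, -32.2 kcal/mol. A second look at the two barriers: the barrier in electronic energy above the separated molecules at B3LYP-D3(BJ)/def2-SVP in the gas phase for the 4-fluorophenyl member, 11.8 kcal/mol, and that for the allyl member, 11.9 kcal/mol, are about the same.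

That leaves the terminal nitrogen, N9. The charge on N9 at the transition state of the allyl member, -0.18 e, is more negative than that at the transition state of the 4-fluorophenyl member, -0.13 e.

Does the charge on N9 go along with the barrier here?

In this pair the lower barrier in electronic energy above the separated molecules at ωB97M-V/def2-TZVP//B3LYP-D3(BJ)/def2-SVP in the gas phase goes with the less negative charge on N9 at the transition state.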